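What could the forecaster see? It had the drawn structures, the bonds that change and the question asked. It had no number from the calculation. I start from the same drawing: `n12ccnc1n([c:6](c(c2=O)CCCC)[O-:7])Cc1ccccc1.[CH2:8]([Br:5])C=C>>O=c1n2ccnc2n(Cc2ccccc2)[c:6]([O:7][CH2:8]C=C)c1CCCC.[Br-:5]`. The step is an SN2 attack on an alkyl halide by an aryloxide. I read the labels one by one. O7 carries the negative charge and is bonded to the ring carbon C6. C8 is the methylene carbon of the allyl bromide, and it is bonded to Br5. As drawn, O7-C8 forms and C8-Br5 breaks.

Now the forecaster's reasoning. The forecaster pictured O7 attacking C8 from the back and bromide leaving. The forecaster reasoned that the charge on O7 would be spread into the ring carbonyl and the fused framework. It judged that this anion would be a weak nucleophile. The forecaster thought that C8 would be an accessible primary centre. It expected the vinyl group beside C8 to help, and it expected bromide to be a good leaving group. The forecaster argued that moving charge onto a compact bromide would cost energy. It guessed a single figure for the barrier from these points. The forecaster then reasoned that a weak nucleophile should give a somewhat late saddle point. It expected C8-Br5 to be clearly stretched there, and it expected O7-C8 to be still long.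

I turn to the calculation. Before any height, I fix my terms: barriers start from the complex of the two partners, as gas-phase electronic energy, except where stated. A neural network potential named OrbMol v2 produced energies and geometries. The calculation gives a barrier of 21.8 kcal/mol. The blind guess of 15.0 kcal/mol for the barrier lay 6.8 kcal/mol too low. The path started from one initial conformer.

Next I ask how far the bonds have changed. Bond orders (Wiberg) and charges come from GFN2-xTB. I note O7-C8 with a bond order of 0.43 at the saddle point and C8-Br5 with a bond order of 0.31. C6-O7 joins the ring carbon to the reacting oxygen and is drawn single on both sides. Here I have C6-O7 with a bond order of 1.28.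

Now the distances, one bond at a time. For the new bond, I set an O7-C8 distance of 1.46 Å at the path's end beside O7-C8 measuring 1.89 Å in the transition state. The forecast of 2.02 Å for O7-C8 proved 0.13 Å too long.

Then the carbon-bromine bond. I set a C8-Br5 distance of 1.98 Å at the start of the path beside C8-Br5 measuring 2.67 Å in the transition structure. The forecast of 2.42 Å for C8-Br5 proved 0.25 Å too short. The potential was built to copy ωB97M-V in def2-TZVPD.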